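Groups on the ring atoms, straight off the drawing of `COC(OC)[n:9]1[n:6][c:7](-c2ccccc2)[o:8][c:2]1=O>>COC(OC)[N-:9][N+:6]#[C:7]c1ccccc1.O=[C:2]=[O:8]`: a phenyl group on C7, a dimethoxymethyl group on N9, a carbonyl oxygen outside the ring on C2. The step drawn here, read from left to right, is a loss of carbon dioxide from a 1,3,4-oxadiazol-2(3H)-one to a nitrile imine.

The reactant is a five-membered ring. Going round it gives N9, N6, C7, O8, C2 and back to N9. N9 is the ring nitrogen with the substituent: it is bonded to N6, to C2 and to the central carbon of the dimethoxymethyl group, and that carbon carries one hydrogen and two methoxy groups. N6 has no substituent; its neighbours are N9 and C7. C7 is bonded to N6, to O8 and to the phenyl ring. O8 is the ring oxygen, with C7 on one side and C2 on the other. C2 is the carbonyl carbon, so it sits between O8 and N9.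

Two ring bonds break: C7-O8 and N9-C2. With both gone the ring is cut into two fragments, so one molecule on the left gives two on the right. N9, N6 and C7 make up one fragment. C2, O8 and the carbonyl oxygen make up the other, and there C2-O8 rises to a double bond, leaving C2 with two doubly bonded oxygens. In the open chain C7-N6 is drawn as a triple bond, N6 bears a formal positive charge and N9 a formal negative charge. N6-N9 joins the two nitrogens on both sides of the arrow.

Geometries from B3LYP-D3(BJ)/def2-SVP; on them electronic energies in the gas phase, barriers from the reactant at its lowest located minimum. The barrier of this step: 56.1 kcal/mol at M06-2X/def2-TZVP; 57.1 kcal/mol at ωB97M-V/def2-TZVP; the move, +1.0 kcal/mol. Among the 35 steps of its class computed alike the median move is +0.7 kcal/mol; between +0.5 kcal/mol and +1.4 kcal/mol lie eight of ten: this step lies inside that span. For a next step of this class computed alike: add the class's median to the barrier at M06-2X/def2-TZVP and allow for 0.7 kcal/mol: so near the sum came to the barrier at ωB97M-V/def2-TZVP in eight of ten or more of these steps. Held against this step: the sum, 56.8 kcal/mol, lies 0.3 kcal/mol from the barrier at ωB97M-V/def2-TZVP, 57.1 kcal/mol: inside the allowance.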